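Notes on two reactions: the 2-thienyl member, `C[N-:2][N+:6]#[C:8]c1ccc(F)cc1.c1csc([C:5]#[CH:3])c1>>C[n:2]1[n:6][c:8](-c2ccc(F)cc2)[cH:3][c:5]1-c1cccs1`, and the ethoxy member, `C[N-:2][N+:6]#[C:8]c1ccc(F)cc1.CCO[C:5]#[CH:3]>>CCO[c:5]1[n:2](C)[n:6][c:8](-c2ccc(F)cc2)[cH:3]1`.

Taken from left to right as drawn, the one reaction is a 1,3-dipolar cycloaddition of a nitrile imine to an alkyne and so is the other.

Both members have the same nitrile imine on the left-hand side, `C[N-:2][N+:6]#[C:8]c1ccc(F)cc1`: a methyl group on N2, which carries the formal minus charge, then N6 with the formal plus charge, and a triple bond from N6 to C8, which bears a fluorophenyl ring. The other molecule on the left-hand side is a terminal alkyne in each case, with a hydrogen atom on C3 and a triple bond from C3 to C5: `[CH:3]#[C:5]c1cccs1` in the 2-thienyl member and `[CH:3]#[C:5]OCC` in the ethoxy member. The right-hand side is a single molecule, `C[n:2]1[n:6][c:8](-c2ccc(F)cc2)[cH:3][c:5]1-c1cccs1` for the 2-thienyl member and `CCO[c:5]1[cH:3][c:8](-c2ccc(F)cc2)[n:6][n:2]1C` for the ethoxy member, with a ring of five atoms: N2, N6, C8, C3, C5. Two bonds form, the same two in both members: C8-C3 and N2-C5. C8-N6 and C3-C5 are triple on the left-hand side and ring bonds on the right-hand side, so each of these atom pairs stays linked, and the formal charges are gone.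

The one group that changes is the one on C5. In the 2-thienyl member it is a thienyl ring, joined through the ring carbon next to sulfur; in the ethoxy member it is an ethyl chain joined through oxygen. On both sides of each reaction that group sits directly on C5, an atom whose bonds change. On the right-hand side C5 stands in the ring between C3 and N2.

Both reaction energies are defined alike: the difference between the separate, relaxed molecules of the two sides, with the left-hand side subtracted; lower means more negative or less positive, and a lower member is named only where the two differ by more than 1.0 kcal/mol; the structures of reactants and products were optimised once, in the gas phase, and both media use them; only the medium changes; the reaction energies stay electronic and at B3LYP-D3(BJ)/def2-SVP.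

The reaction energies in the gas phase are -112.1 kcal/mol (the 2-thienyl member) and -120.4 kcal/mol (the ethoxy member): a difference of 8.3 kcal/mol, and the ethoxy member lies lower.

Taken in a conductor-like polarizable continuum model of toluene, the reaction energy is -111.3 kcal/mol in the 2-thienyl member's case and -119.4 kcal/mol in the ethoxy member's; the ethoxy member's reaction energy is the lower of the two, by 8.1 kcal/mol.

The difference, the ethoxy member's reaction energy less the 2-thienyl member's, is itself a reaction energy: that of a formal exchange, the ethoxy member's reaction run forwards and the 2-thienyl member's run backwards.

The 2-thienyl member's reaction energy shifts by +0.8 kcal/mol between the gas phase and the conductor-like model of toluene; the ethoxy member's shifts by +1.0 kcal/mol; the difference between the two changes by 0.2 kcal/mol, from -8.3 kcal/mol to -8.1 kcal/mol.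

For 114 pairs from 136 reactions of the class, a pair's difference changes by a median of 0.3 kcal/mol, against 0.8 kcal/mol for a reaction energy alone, both as sizes; in eight pairs out of ten the change is 0.7 kcal/mol or less; 87 pairs can be ranked in the gas phase, and in the conductor-like model of toluene the ranking is unchanged in 83, reversed in none and lost, as too close, in 4; this pair was itself counted.

On a further pair from this class, the difference in the conductor-like model of toluene can be put equal to the one in the gas phase, a rule that is off by 0.7 kcal/mol or less eight times out of ten; in 83 of the 87 ranked pairs the lower member stays the same; one reaction energy alone shifts by 0.8 kcal/mol in the median, at least double the 0.3 kcal/mol of a difference; whether the continuum model is right in itself, these counts do not say.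

In this pair the difference changes by 0.2 kcal/mol, within the rule's 0.7 kcal/mol; and the ethoxy member keeps the lower reaction energy from the gas phase to the conductor-like model of toluene.

How often such an estimate holds was counted on some computed cases of the class; for further cases it may hold less often.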